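Let's start at the reactant end of the path, before any bond has started to change. What do you have on the board? Here is the whole step as drawn: `N#CC[N:5]=[N+:1]=[N-:8].N#CC[CH:3]=[CH2:6]>>N#CC[N:5]1[N:1]=[N:8][C@@H:3](CC#N)[CH2:6]1`. As drawn, from left to right, this step is a 1,3-dipolar cycloaddition of an azide to an alkene.

Take the left side. What is the azide? The azide, `N#CC[N:5]=[N+:1]=[N-:8]`, is a chain of three nitrogens, N5, N1 and N8, with a formal plus charge on the middle atom N1 and a formal minus charge on the terminal atom N8. N5 carries a cyanomethyl group: one methylene carbon, and on that carbon the cyano group. And the alkene? The alkene, `N#CC[CH:3]=[CH2:6]`, has its double bond between C3 and C6. C6 is a bare methylene end with two hydrogens. C3 carries one hydrogen and a cyanomethyl group of the same kind as the one on N5. You now have the same group at two reacting atoms, N5 and C3, and none on N1, N8 or C6.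

Which bonds form? Two of them: N5-C6 forms, and N8-C3 forms. Each end of the azide chain goes to one carbon of the alkene: the substituted nitrogen N5 to the bare methylene end C6, the bare nitrogen N8 to the substituted carbon C3. Which bonds break? As drawn, none does outright. N5-N1 drops to a single bond, and C6-C3 drops to a single bond. N1-N8 is drawn double in the azide and double in the product, and the formal charges on N1 and N8 are gone in the product.

What do you have at the far end of the path? The product is `N#CC[N:5]1[N:1]=[N:8][C@@H:3](CC#N)[CH2:6]1`. There N5 is bonded to N1, to C6 and to its cyanomethyl group, while C3 is bonded to N8, to C6, to one hydrogen and to its own cyanomethyl group, and it is drawn with a defined configuration.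

And between the two ends? At the saddle point the reacting atoms N5, N1, N8, C3 and C6 form a ring of five atoms. How far along the path does that saddle point lie, and where does this step stand among its like?

At B3LYP-D3(BJ)/def2-SVP in the gas phase: electronic energies, counted from the complex of the two partners; a bond's progress is the share made of its change in Wiberg bond order between the path's two ends. 19.6 kcal/mol is the barrier, -19.4 kcal/mol the reaction energy. At the saddle point N5-C6 measures 2.11 Å (bond order 0.36) and N8-C3 measures 2.16 Å (bond order 0.35). On the mean the two forming bonds have come 37% of their way at the saddle point; the 434 steps of its class computed alike show a median of 35%, eight of ten between 26% and 39%: this step lies inside that span. Of these steps the half with a reaction energy of -21.0 kcal/mol or under has its saddle points at a median of 34%, the other half at 37%: in this class the bonds have come less far at the saddle points of the more downhill steps; this step is of the less downhill half. Beside two other classes computed alike, from the most downhill on, each with its median reaction energy and the median of how far the bonds have come at its saddle points: a diimide reduction of an alkyne, 67 steps: -89.5 kcal/mol, 15%; this step's class, 434 steps: -21.0 kcal/mol, 35%; a Diels-Alder reaction of an azine with an alkene, 210 steps: -7.0 kcal/mol, 42%. At the more reliable ωB97M-V/def2-TZVP the median reaction energy for the Diels-Alder reaction of an azine with an alkene would be about -13 kcal/mol in place of -7.0 kcal/mol.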